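At the reactant end of the path no bond has moved yet, and the molecule is the ketone `CC(C)(C)[C:8](=[O:1])[CH2:2][B:6]1OCCCO1`. Its carbonyl carbon, C8, carries a tert-butyl group on one side and a methylene carbon, C2, on the other, and its double bond goes to the oxygen O1. C2 in turn is bonded to the boron atom B6. Besides C2, B6 is bonded to two oxygen atoms, both members of a ring. That ring has six members, with three carbon atoms between its two oxygen atoms. O1 has no bond to boron at this end, and B6 and O1 are linked only through C2 and C8.

The step is drawn as `CC(C)(C)[C:8](=[O:1])[CH2:2][B:6]1OCCCO1>>CC(C)(C)[C:8]([O:1][B:6]1OCCCO1)=[CH2:2]`. The step drawn here, read from left to right, is a 1,3-shift of boron from carbon to oxygen in an alpha-boryl ketone.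

On the right of the drawing, B6 is bonded to O1, and C2 is a terminal methylene carbon doubly bonded to C8. B6-O1 forms and B6-C2 breaks. C8-O1 drops to a single bond, and C2-C8 rises to a double bond. The ring at boron and the tert-butyl group are drawn alike on both sides.

What stays open is how much energy this step costs, where its transition state lies and what the two bonds at boron look like on the way. Throughout, energies are given in electronic energy at B3LYP-D3(BJ)/def2-SVP in the gas phase and a barrier is counted from the minimum at the reactant end of the path, unless something else is named. Further, by bond order is meant the Wiberg bond order in the IAO basis, by charge the IAO charge.

What lengths and bond orders do B6-O1 and B6-C2 have on the climb? 25% of the way along the stretch of the path in which the bonds change, the electronic energy at B3LYP-D3(BJ)/def2-SVP in the gas phase lies 20.0 kcal/mol above the minimum at the reactant end of the path; B6-O1 measures 1.85 Å (bond order 0.34), B6-C2 measures 1.65 Å (0.82).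

How high is the climb that carries B6 from C2 to O1? The calculation finds a barrier of 27.4 kcal/mol above the minimum at the reactant end of the path, in electronic energy at B3LYP-D3(BJ)/def2-SVP in the gas phase. Beside it stands a barrier of 25.6 kcal/mol above the minimum at the reactant end of the path, in electronic energy at ωB97M-V/def2-TZVP//B3LYP-D3(BJ)/def2-SVP in the gas phase.

Where on the stretch in which B6-O1 and B6-C2 change does the transition state lie? The transition state lies at 45% of the stretch of the path in which the bonds change.

How far has the change in bond order at B6 come at the transition state? The two forming and breaking bonds have made 53% of their change in bond order at the transition state, on average: by that measure (under 40% early, over 60% late) it is central; where it lies on the way, in per cent of the stretch, is another measure. The path has a single stage.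

What has become of B6-O1 and B6-C2 at the far side of the stretch? 98% of the way along the stretch of the path in which the bonds change, the electronic energy at B3LYP-D3(BJ)/def2-SVP in the gas phase lies 0.2 kcal/mol below the minimum at the reactant end of the path; B6-O1 measures 1.38 Å (bond order 0.98), B6-C2 measures 2.65 Å (0.02). From the point at 98% of that stretch the energy has 10.5 kcal/mol yet to fall to the minimum at the product end of the path. The step has a -10.7 kcal/mol reaction energy between the minima at the two ends of the path, in electronic energy at B3LYP-D3(BJ)/def2-SVP in the gas phase.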